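The question is what barrier and what transition state belong to the step `CCC[C:1]1=[C:2](Cl)[CH2:3][N:5]=[N:8][CH2:4]1>>CCC[C:1]([C:2](Cl)=[CH2:3])=[CH2:4].[N:5]#[N:8]`. The forecaster could see the structures, the bonds that change, the level and the medium, and it could see no number of the calculation. The step drawn here, read from left to right, is a retro-Diels-Alder loss of dinitrogen from a 3,6-dihydropyridazine to a diene.

The structures can be read as follows. The ring has six atoms, in the order C1, C2, C3, N5, N8, C4. C1 bears the propyl group and C2 bears the chlorine. C3 is joined to N5, C4 is joined to N8, and the two nitrogen atoms are joined to each other by a double bond. The other double bond of the ring is C1-C2. As drawn, C3-N5 and C4-N8 break, and the two nitrogen atoms leave the ring as dinitrogen. C3-C2 rises to a double bond and C1-C4 rises to a double bond. C2-C1 drops to a single bond and N8-N5 rises to a triple bond. C3 and C4 end up as the two methylene ends of a chain that keeps the chlorine and the propyl group on its two inner carbons.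

From these structures the forecaster reasoned toward a barrier. It argued that the ring already offers a cyclic array of six electrons in the right topology. It expected both carbon-nitrogen bonds to loosen in the same motion. Each carbon should draw allylic-type stabilization from the neighbouring C1-C2 double bond as it leaves nitrogen. The forecaster reasoned that the drive toward dinitrogen should lower the cost further. It concluded with one figure for the barrier.

The forecaster then turned to the two bonds that break. It mistakenly thought that the chlorine on C2 could delocalize incipient radical or anionic character at C3 through its lone pairs, but such character spreads to C1, not onto the middle carbon of the allyl unit or its chlorine. It expected only weak donation from the propyl group on C1. On that reasoning C3-N5 should be more advanced in cleavage than C4-N8, and the forecaster guessed a separate length for each bond. Both bonds were expected to be stretched past a normal single bond and yet to stop short of a noninteracting distance. The forecaster judged that this stretching and the strong exothermicity should balance out in a central transition state.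

The energies come next. Energies are given in electronic energy at ωB97M-V/def2-TZVP//B3LYP-D3(BJ)/def2-SVP in the gas phase, unless something else is named, and a barrier is counted from the reactant at its lowest located minimum. The calculation sets the overall balance of the step at a -34.6 kcal/mol reaction energy in electronic energy between the separate, relaxed molecules of the two sides at ωB97M-V/def2-TZVP//B3LYP-D3(BJ)/def2-SVP in the gas phase. The step itself has a barrier of 14.0 kcal/mol in electronic energy above the reactant at its lowest located minimum at ωB97M-V/def2-TZVP//B3LYP-D3(BJ)/def2-SVP in the gas phase. The blind forecast of 30.0 kcal/mol for the barrier in electronic energy above the reactant at its lowest located minimum at ωB97M-V/def2-TZVP//B3LYP-D3(BJ)/def2-SVP in the gas phase was 16.0 kcal/mol too high.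

The two bonds can now be taken one at a time. On the chlorine side the optimised structures have C3-N5 at 1.50 Å at the reactant end of the path, then C3-N5 at 1.85 Å at the transition state. The forecast of 2.22 Å for C3-N5 was 0.37 Å too long. On the propyl side they have C4-N8 at 1.50 Å at the reactant end of the path, then C4-N8 at 1.83 Å at the transition state. The forecast of 2.12 Å for C4-N8 was 0.29 Å too long.

The last question is the look of the step, and for that the bonding has to be measured. Charges are IAO charges and bond orders are Wiberg bond orders in the IAO basis, at B3LYP-D3(BJ)/def2-SVP. The two bonds to nitrogen show C3-N5 with a bond order of 0.57 at the transition state and C4-N8 with a bond order of 0.58. The carbon chain shows C3-C2 with a bond order of 1.29, C1-C4 with a bond order of 1.27 and C2-C1 with a bond order of 1.49. Between the two nitrogen atoms stands N8-N5 with a bond order of 2.36. Along the path the bonds change in one stage, and along the path C3-N5 and C4-N8 change together. C3-N5 has made 40% of its change in bond order at the transition state, and C4-N8 has made 39% of its change in bond order. C3-N5 and C4-N8 are about equally far along at the transition state. On average the two breaking bonds stand at 40% of their change in bond order at the transition state. The blind forecast that the transition state would be central does not hold: this is an early transition state.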